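Let us put the step on the board and read it slowly: `N#C[C:7]1=[CH:8][CH:5]=[CH:9][CH2:1][S:4](=O)(=O)[CH2:3]1>>N#C[C:7](/[CH:8]=[CH:5]\[CH:9]=[CH2:1])=[CH2:3].O=[S:4]=O`. The step drawn here, read from left to right, is a cheletropic loss of sulfur dioxide from a 2,7-dihydrothiepine 1,1-dioxide to a hexa-1,3,5-triene whose middle double bond is cis along the chain.

The forecaster reasoned that C1-S4 and C3-S4 should break in a single event, and that C1 and C3 should become the two ends of a new triene. Let us hold that thought and walk round the drawing. The ring has seven atoms: starting at C3 we pass C7, C8, C5, C9, C1 and S4, and then we are back at C3. S4 carries two oxygens and stands between the two methylene carbons, C1 and C3. C7 and C8 are joined by a double bond, C5 and C9 by another, and a single bond links C8 to C5. The cyano group stands on C7, and C7 is bonded to C3. C8, C5 and C9 each carry one hydrogen, and C9 is bonded to C1. On the right of the arrow, S4 has left with its two oxygens, so C1-S4 and C3-S4 break. C1-C9 rises to a double bond, as do C5-C8 and C7-C3. C9-C5 and C8-C7 each drop to a single bond. The cyano group stays on C7, and C1 and C3 are now the methylene ends of the chain.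

The forecaster reasoned that the cyano group should make the transition state slightly unsymmetric. It mistakenly argued that electron density developing at C3 should spread onto C7 and the nitrile (conjugation would carry it to C8 and C9 instead), and from that premise it reasoned that C3-S4 should run ahead and be the longer bond at the transition state. The forecaster expected C1-S4 to lag slightly at the unsubstituted end of the diene. The forecaster pictured the ring partly opened and the triene unfinished, and it concluded that the transition state should be central. For the barrier, the forecaster reasoned from what a concerted loss of a stable small molecule should cost. It thought the cyano group should bring that cost down a little by stabilizing the forming triene.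

That leaves three questions on our board: how high the climb is, how long the two carbon-sulfur bonds are at the top, and where on the path the top lies. We take the height to begin with, and for that we need our terms. The level is ωB97M-V/def2-TZVP//B3LYP-D3(BJ)/def2-SVP in the gas phase and the energies are given in free energy (low modes after Grimme, 1 atm), unless something else is named; a barrier is counted from the reactant at its lowest located minimum. Now we can compare what several methods make of the same structures. Keeping the structures of the saddle point and of the minima on both sides as B3LYP-D3(BJ)/def2-SVP gave them, the barrier in free energy (low modes after Grimme, 1 atm) above the reactant at its lowest located minimum in the gas phase is 16.6 kcal/mol at B3LYP-D3(BJ)/def2-SVP, 17.2 kcal/mol at B3LYP/6-31G(d), 18.9 kcal/mol at B3LYP-D3(BJ)/6-31G(d), 25.2 kcal/mol at PBE0-D3(BJ)/def2-SVP and 32.6 kcal/mol at ωB97M-V/def2-TZVP. The blind forecast of 31.0 kcal/mol for the barrier in free energy (low modes after Grimme, 1 atm) above the reactant at its lowest located minimum at ωB97M-V/def2-TZVP//B3LYP-D3(BJ)/def2-SVP in the gas phase came out 1.6 kcal/mol too low, which counts as a hit. For the step as a whole, the calculation gives a 1.7 kcal/mol reaction energy in free energy (low modes after Grimme, 1 atm) between the separate, relaxed molecules of the two sides at ωB97M-V/def2-TZVP//B3LYP-D3(BJ)/def2-SVP in the gas phase.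

Next we stand at the saddle point itself. It has a single imaginary frequency of 274i cm-1, and the path runs in one stage. Let us take the carbon-sulfur bonds one at a time. On the unsubstituted side we start from C1-S4 measuring 1.85 Å at the reactant end of the path and arrive at C1-S4 measuring 2.39 Å at the transition state. The forecast of 2.28 Å for C1-S4 came out 0.11 Å too short, which counts as a hit. On the cyano side the walk runs from C3-S4 measuring 1.85 Å at the reactant end of the path to C3-S4 measuring 2.38 Å at the transition state. The forecast of 2.48 Å for C3-S4 came out 0.10 Å too long, which counts as a hit. Setting the two side by side, C1-S4 at the transition state, 2.39 Å, and C3-S4, 2.38 Å, are about the same.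

Lengths are one measure, and we now bring in two others. The charges are IAO charges and the bond orders are of Wiberg's kind, in the IAO basis, at B3LYP-D3(BJ)/def2-SVP. For the breaking pair, the bond order of C1-S4 at the transition state, 0.25, and that of C3-S4, 0.27, are about the same. Along the carbon skeleton the transition state shows C1-C9 with a bond order of 1.53 at the transition state, C5-C8 with a bond order of 1.54 and C7-C3 with a bond order of 1.45. Beside these we have C9-C5 with a bond order of 1.32 and C8-C7 with a bond order of 1.26. At sulfur we read a charge of 1.91 e on S4 at the reactant end of the path and then a charge of 1.49 e on S4 at the transition state.

The motion over the top can be divided up as well: C1-S4 makes up 48% of the stretching of the two breaking bonds in the imaginary mode, and C3-S4 makes up 52% of the stretching of the two breaking bonds in the imaginary mode. Along the path C1-S4 and C3-S4 change together, with a synchronicity of 0.97 at the transition state.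

That brings us to our third question, how far the breaking bonds have come. C1-S4 has covered 67% of the way to its product bond order at the transition state, and C3-S4 has covered 63% of the way to its product bond order. C1-S4 and C3-S4 are about equally far along at the transition state, and the two breaking bonds have made 65% of their change in bond order on average at the transition state. The blind forecast that the transition state would be central does not hold: the transition state is late.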